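Begin with what the forecaster could see: the structures, the bonds that change, the level and the medium. It could see no number of the calculation, neither an energy nor a length.

The step on the page is `c1coc(-[c:8]2[cH:7][cH:1][c:3]([O:4][CH2:5][CH:12]=[CH2:13])[cH:9][cH:10]2)c1>>c1coc([C:8]2=[CH:7][C@@H:1]([CH2:13][CH:12]=[CH2:5])[C:3](=[O:4])[CH:9]=[CH:10]2)c1`.

As drawn, from left to right, this step is a Claisen-type [3,3]-sigmatropic rearrangement of an allyl vinyl or allyl aryl ether, sulfide or amine.

Start with the drawing. A benzene ring carries the furan ring on C8 and the ether oxygen O4 on C3, and these two ring positions stand opposite each other. The allyl chain runs from O4 through C5 and C12 to C13, with its double bond between C12 and C13. C1 is a ring carbon next to C3. In the product, C1 holds a hydrogen and the allyl chain, and C3 is a ketone carbon. C1-C13 forms and O4-C5 breaks. C3-O4 rises to a double bond, C5-C12 rises to a double bond, and C12-C13 drops to a single bond. In the ring, C1-C3 and C1-C7 drop to single bonds, while C7-C8 and C10-C9 rise to double bonds. The benzene ring is gone from the product.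

The forecaster reasoned that the benzene ring must be sacrificed along the way. The forecaster argued that this loss should put the barrier above that of a simple allyl vinyl ether. The forecaster expected only a slight lowering from the furan ring. At the saddle point, the breaking O4-C5 would be clearly stretched. The forecaster expected the forming C1-C13 to be longer still, in the mistaken belief that carbon-carbon bonding is weaker at long range than carbon-oxygen bonding (at the same long distance it is generally stronger), and because C1 should still belong partly to the benzene ring. The forecaster pictured the transition state in the middle of the path, neither clearly early nor clearly late.

Now the saddle point itself. The calculation locates it with a single imaginary frequency of 357i cm-1. Six of the labelled atoms form a chair-shaped ring there.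

For the new bond, the path offers a C1-C13 distance of 1.57 Å at the product end of the path and a C1-C13 distance of 2.23 Å at the transition state. The forecast of 2.25 Å for C1-C13 was 0.02 Å too long, which counts as a hit.

On the oxygen side, the chain starts from an O4-C5 distance of 1.42 Å at the reactant end of the path and reaches an O4-C5 distance of 2.15 Å at the transition state. The forecast of 2.05 Å for O4-C5 was 0.10 Å too short, which counts as a hit.

Lengths tell a chemist where the atoms are, and bond orders tell how much bonding is there. The bond orders are of Wiberg's kind, in the IAO basis and the charges are IAO charges, at B3LYP-D3(BJ)/def2-SVP. The saddle point carries a bond order of 0.35 for C1-C13 at the transition state and a bond order of 0.28 for O4-C5. The future ketone group stands at a bond order of 1.46 for C3-O4, and the future allyl double bond at a bond order of 1.52 for C5-C12. In the ring, the calculation has a bond order of 1.17 for C1-C3, a bond order of 1.29 for C1-C7 and a bond order of 1.48 for C7-C8.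

How far has each of the two main bonds come? C1-C13 has made 37% of its change in bond order, while O4-C5 has made 71% of its change in bond order. The two forming and breaking bonds have made 54% of their change in bond order on average. The blind forecast that the transition state would be central holds: this is a central transition state.

As for the course of the path, the path has a single stage. At the transition state, O4-C5 is further along than C1-C13, and along the path O4-C5 changes before C1-C13. The motion across the saddle point is shared: C1-C13 makes up 51% of the stretching of the two forming and breaking bonds in the imaginary mode, and O4-C5 makes up 49% of the stretching of the two forming and breaking bonds in the imaginary mode.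

The atoms of the cut bond can be followed by their charges. The path opens with a charge of -0.33 e on O4 at the reactant end of the path and passes through a charge of -0.45 e on O4 at the transition state. At the other side of that bond, the path opens with a charge of -0.04 e on C5 at the reactant end of the path and passes through a charge of -0.15 e on C5 at the transition state.

That leaves the energy of the step. The level is PBE0-D3(BJ)/def2-SVP//B3LYP-D3(BJ)/def2-SVP in the gas phase, the energies are given in electronic energy and a barrier is counted from the minimum at the reactant end of the path, unless something else is named. The step comes with a reaction energy of 11.9 kcal/mol at PBE0-D3(BJ)/def2-SVP//B3LYP-D3(BJ)/def2-SVP in the gas phase, in electronic energy, between the minima at the two ends of the path.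

For the climb itself, on the geometries optimised at B3LYP-D3(BJ)/def2-SVP, the saddle point's and those of the minima on both sides, the barrier in electronic energy above the minimum at the reactant end of the path in the gas phase comes to 33.4 kcal/mol at B3LYP-D3(BJ)/def2-SVP, 31.6 kcal/mol at B3LYP-D3(BJ)/6-31G(d), 39.5 kcal/mol at ωB97M-V/def2-TZVP, 39.7 kcal/mol at ωB97X-D/def2-TZVP and 36.7 kcal/mol at PBE0-D3(BJ)/def2-SVP. The blind forecast of 33.0 kcal/mol for the barrier in electronic energy above the minimum at the reactant end of the path at PBE0-D3(BJ)/def2-SVP//B3LYP-D3(BJ)/def2-SVP in the gas phase was 3.7 kcal/mol too low.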